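`Cl[C:3]#[N+:7][O-:4].COC(=O)[C:8](CO)=[CH2:6]`

I start with the ring. At the saddle point the reacting atoms C3, N7, O4, C6 and C8 form a ring of five atoms, and the ester carbonyl group is s-trans to the reacting C8-C6 double bond. Now I place the molecules. One is `Cl[C:3]#[N+:7][O-:4]`: a chlorine on C3, then N7 with a formal positive charge, then O4 with a formal negative charge. The other is `COC(=O)[C:8](CO)=[CH2:6]`: C8 carries the ester group and the hydroxymethyl group, and C6 is the methylene end. The product is `COC(=O)[C@@:8]1(CO)[C:3](Cl)=[N:7][O:4][CH2:6]1`.

I go through the bonds one at a time. C3-C8 forms. O4-C6 forms. That makes two new bonds. C3-N7 is drawn triple in the reactant and double in the product. C8-C6 drops to a single bond. The chlorine stays on C3. Both groups stay on C8, which now has four different neighbours.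

The structures of the saddle point and of the minima on both sides were optimised once. Every other level is a single point on those structures. What is open? How high is the barrier at the geometry's own level? What do the other levels give for it? How many kilocalories lie between them?

I need a convention before any energy: the level is B3LYP-D3(BJ)/def2-SVP in the gas phase and the energies are given in electronic energy, unless something else is named; a barrier is counted from the separated molecules.

I take the barrier now. By the calculation, keeping the structures of the saddle point and of the minima on both sides as B3LYP-D3(BJ)/def2-SVP gave them, the barrier in electronic energy above the separated molecules in the gas phase is 1.4 kcal/mol at B3LYP-D3(BJ)/def2-SVP, 9.8 kcal/mol at B3LYP/def2-SVP, 7.0 kcal/mol at M06-2X/6-311+G(d,p), 5.3 kcal/mol at M06-2X/6-31G(d), 2.0 kcal/mol at PBE0-D3(BJ)/def2-SVP and 5.5 kcal/mol at PBE0-D3(BJ)/def2-TZVP.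

Next the reaction energies, in the same order of levels. The geometry's own level yields a reaction energy of -50.6 kcal/mol in electronic energy between the separate, relaxed molecules of the two sides at B3LYP-D3(BJ)/def2-SVP in the gas phase. Beside it stands a reaction energy of -42.8 kcal/mol in electronic energy between the separate, relaxed molecules of the two sides at B3LYP/def2-SVP//B3LYP-D3(BJ)/def2-SVP in the gas phase. Then comes a reaction energy of -57.2 kcal/mol in electronic energy between the separate, relaxed molecules of the two sides at M06-2X/6-311+G(d,p)//B3LYP-D3(BJ)/def2-SVP in the gas phase. With the other basis set I find a reaction energy of -61.2 kcal/mol in electronic energy between the separate, relaxed molecules of the two sides at M06-2X/6-31G(d)//B3LYP-D3(BJ)/def2-SVP in the gas phase. The fifth entry is a reaction energy of -57.1 kcal/mol in electronic energy between the separate, relaxed molecules of the two sides at PBE0-D3(BJ)/def2-SVP//B3LYP-D3(BJ)/def2-SVP in the gas phase. The sixth is a reaction energy of -53.1 kcal/mol in electronic energy between the separate, relaxed molecules of the two sides at PBE0-D3(BJ)/def2-TZVP//B3LYP-D3(BJ)/def2-SVP in the gas phase.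

Now the shifts of the barrier against the geometry's own level. I keep the order. Going from B3LYP-D3(BJ)/def2-SVP to B3LYP/def2-SVP//B3LYP-D3(BJ)/def2-SVP, in electronic energy in the gas phase, raises the barrier, counted from the separated molecules, by 8.4 kcal/mol. Going from B3LYP-D3(BJ)/def2-SVP to M06-2X/6-311+G(d,p)//B3LYP-D3(BJ)/def2-SVP, in electronic energy in the gas phase, raises the barrier, counted from the separated molecules, by 5.5 kcal/mol. Going from B3LYP-D3(BJ)/def2-SVP to M06-2X/6-31G(d)//B3LYP-D3(BJ)/def2-SVP, in electronic energy in the gas phase, raises the barrier, counted from the separated molecules, by 3.8 kcal/mol. Going from B3LYP-D3(BJ)/def2-SVP to PBE0-D3(BJ)/def2-SVP//B3LYP-D3(BJ)/def2-SVP, in electronic energy in the gas phase, moves the barrier, counted from the separated molecules, by 0.5 kcal/mol, which counts as about the same. Going from B3LYP-D3(BJ)/def2-SVP to PBE0-D3(BJ)/def2-TZVP//B3LYP-D3(BJ)/def2-SVP, in electronic energy in the gas phase, raises the barrier, counted from the separated molecules, by 4.0 kcal/mol.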